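I start at the reactant end, with every bond as drawn. The step is `FC(F)(F)[C:2](=[N+:9]=[N-:6])/[CH:1]=[N:7]/c1ccncc1>>FC(F)(F)[c:2]1[n:9][n:6][n:7](-c2ccncc2)[cH:1]1`. The step drawn here, read from left to right, is a ring closure of an alpha-diazoimine to a 1,2,3-triazole. I read the left side atom by atom. C2 carries the trifluoromethyl group and the diazo unit, with N9 in the middle of that unit and N6 at its end. N9 bears the formal plus charge and N6 the formal minus. C1 carries one hydrogen and is joined to C2 by a single bond. C1 is double-bonded to N7, the imine nitrogen. N7 carries the pyridine ring, joined through the carbon opposite the ring nitrogen. The open chain runs N6, N9, C2, C1, N7.

Now the right side. The product holds a five-membered ring. I walk round it: C1, C2, N9, N6, N7, and back to C1. The trifluoromethyl group stays on C2, the hydrogen stays on C1, and the pyridine ring stays on N7. One bond forms as drawn: N7-N6. It joins the two ends of the chain.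

For the bonds I track, the bond orders are of Wiberg's kind, in the IAO basis and the charges are IAO charges. N7-C1 drops to a single bond, and so does C2-N9. C1-C2 gains double-bond character.

Now I need energies. Unless something else is named, an energy here is an electronic energy at B3LYP-D3(BJ)/def2-SVP in the gas phase and a barrier is counted from the minimum at the reactant end of the path. I follow the path from the reactant end toward the product end, and I keep my eye on one distance. I look at N7-N6. The point at 25% of the stretch of the path in which the bonds change has an electronic energy at B3LYP-D3(BJ)/def2-SVP in the gas phase of 6.1 kcal/mol above the minimum at the reactant end of the path, with 2.36 Å for N7-N6 (bond order 0.26).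

Where does the transition state lie? 29% of the stretch of the path in which the bonds change lies before the transition state. How far has the bond change come there? Judged by how far the bond change has come at the transition state, 20% (under 40% early, over 60% late), the transition state is early; the per cent of the stretch says where it lies on the way, which is another measure. How high is the climb? The path has a barrier that comes to 6.1 kcal/mol in electronic energy above the minimum at the reactant end of the path at B3LYP-D3(BJ)/def2-SVP in the gas phase. Beside it stands a barrier that comes to 8.6 kcal/mol in electronic energy above the minimum at the reactant end of the path at ωB97M-V/def2-TZVP//B3LYP-D3(BJ)/def2-SVP in the gas phase. The path has a single stage.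

I stay with the new bond. At what place on the stretch does N7-N6 pass the middle of its change? N7-N6 reaches half of its change at 64% of the stretch of the path in which the bonds change.

Back to N7-N6. The point at 74% of the stretch of the path in which the bonds change has an electronic energy at B3LYP-D3(BJ)/def2-SVP in the gas phase of 0.7 kcal/mol above the minimum at the reactant end of the path, with 1.76 Å for N7-N6 (bond order 0.78). The point at 74% of that stretch is not the path's end: its energy stands 19.5 kcal/mol above the minimum at the product end of the path. The step as drawn has a reaction energy of -18.8 kcal/mol in electronic energy between the minima at the two ends of the path at B3LYP-D3(BJ)/def2-SVP in the gas phase.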